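Student: In `c1cc(-[c:1]2nc[cH:5][n:9][n:8]2)ccn1.c1coc([C:3]#[CH:7])n1>>c1cc(-[c:1]2nc[cH:5][c:3](-c3ncco3)[cH:7]2)ccn1.[N:9]#[N:8]`, which bonds have to be made and broken, and what sits at the reacting atoms?

Tutor: C1-C7 and C5-C3 have to form, and C1-N8 and N9-C5 have to break. As drawn, from left to right, this step is a Diels-Alder reaction of a triazine or pyridazine with an alkyne in which dinitrogen leaves in the same kinetic step. From the saddle point the path followed at this level leads down to the aromatic ring and dinitrogen and passes the bicyclic adduct's geometry without stopping at a minimum. Take the two molecules in turn. The triazine `c1cc(-[c:1]2nc[cH:5][n:9][n:8]2)ccn1` is a six-membered ring with three nitrogens. N8 and N9 are neighbours in it, N8 bonded to C1 and N9 bonded to C5, and the third nitrogen is unlabelled. C1 and C5 stand opposite each other in the ring. C1 carries no hydrogen; its substituent is a pyridine ring, attached through the carbon opposite the pyridine nitrogen. C5 carries a hydrogen. The alkyne `[CH:7]#[C:3]c1ncco1` has a terminal carbon, C7, with a hydrogen on it. Its other alkyne carbon, C3, carries an oxazole ring, attached through the oxazole carbon that lies between the oxygen and the nitrogen. N8-N9, a ring bond of the triazine, becomes the triple bond of `N#N`. The triple bond C7-C3 becomes a ring bond of the new pyridine ring in `c1cc(-[c:1]2[cH:7][c:3](-c3ncco3)[cH:5]cn2)ccn1`. That ring is made up of C1, the unlabelled nitrogen, an unlabelled carbon with its hydrogen, C5, C3 and C7. C7 lies between C1 and C3 in it, with the pyridine substituent on C1 and the oxazole ring on C3.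

Barriers are told in electronic energy, at B3LYP-D3(BJ)/def2-SVP; no structure was relaxed in a solvent model: each such model acts on the gas-phase geometries as they are; each barrier stands above the separated molecules. This step's barrier is 19.9 kcal/mol in a conductor-like polarizable continuum model of acetonitrile and 20.8 kcal/mol in the SMD (solvation model based on density) continuum model of acetonitrile; that makes a shift of +0.9 kcal/mol. Across the 208 steps counted in this class, the median shift of the barrier is +0.9 kcal/mol; eight of ten lie between +0.4 kcal/mol and +1.4 kcal/mol; this step, itself counted, lies within that span. When a further step of the class is taken up, the estimate of the barrier in the SMD model of acetonitrile is the value in the conductor-like model of acetonitrile plus 0.9 kcal/mol, the margin being 0.5 kcal/mol, the farthest that the span runs from its median; the margin tells how well the one model's barrier can stand in for the other's, nothing on either model's accuracy; at 0.5 kcal/mol the margin is over half of the median's 0.9 kcal/mol: the rule says which way the barrier shifts rather than how far. Put to this step, the rule gives 19.9 kcal/mol plus 0.9 kcal/mol, or 20.8 kcal/mol: to the tenth the barrier computed in the SMD model of acetonitrile; the barrier in the conductor-like model of acetonitrile, left as it is, lies 0.9 kcal/mol from the value computed in the SMD model of acetonitrile.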